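I start with what the forecaster had. It saw the two structures, `C/[C:3](C(N)=O)=[CH:9]\[NH2:2]` and `C[CH:3](C(N)=O)[C-:9]=[NH2+:2]`. It was given the bonds that change, the method and the medium. It saw no energy, no length and no bond order from the calculation.

I read the structures myself. C9 carries H9 and the amino nitrogen N2. C3 carries a methyl group and the amide group. C3 and C9 are joined by a double bond as drawn. In the product the former H9 sits on C3. So C3-H9 forms and C9-H9 breaks. C9 ends with a formal negative charge and N2 with a formal positive one. Both changing bonds share H9. The reacting atoms C3, C9 and H9 make a ring of three atoms.

Now the forecaster's line of thought. The forecaster pictured H9 bridging C3 and C9 at the transition state. It reasoned that a bridging hydrogen in a three-centre arrangement would overlap poorly, so the shift should cost a great deal. The forecaster judged that the charge-separated product would lie very high in energy. It reasoned that the negative carbon would be helped only by the neighbouring positive nitrogen, and that the amide group would lose its conjugation once C3 became tetrahedral. The forecaster thought the amino group might ease the charge separation somewhat, but it held that this could not make up for the lost conjugation. From this it expected the barrier to stand above the energy of that product. On the geometry the forecaster argued that a transition state leading to so high a product should look like the product. It expected H9 to be closer to C3 than to C9. The new bond should then be stretched only a little from a normal bond to hydrogen, and the old bond should be clearly elongated. The forecaster guessed a late transition state.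

Now I turn to the calculation, geometry before energy.

Where is H9 at the saddle point? The calculation gives 1.37 Å for C3-H9 and 1.29 Å for C9-H9 at the transition state. It thus puts H9 closer to C9, so the guess that H9 would be closer to C3 does not hold. For reference, it gives C9-H9 measuring 1.09 Å at the reactant end of the path and C3-H9 measuring 1.11 Å at the product end of the path.

How far have the bonds changed? One convention comes in here: bond orders are Wiberg bond orders in the IAO basis and charges are IAO charges. At the saddle point the calculation finds a C3-H9 bond order of 0.40 at the transition state and a C9-H9 bond order of 0.48. According to the calculation, the two forming and breaking bonds have made 47% of their change in bond order on average. On the sequence, C9-H9 and C3-H9 are about equally far along at the transition state. The calculation also gives a synchronicity of 0.95 at the transition state, and along the path the bonds change in one stage.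

What of the backbone? Next to the hydrogen, the calculation shows an N2-C9 bond order of 1.35 at the transition state and a C3-C9 bond order of 1.37.

I check the charges too. On the carbon that gives up the hydrogen the calculation puts a charge of -0.01 e on C9 at the reactant end of the path and a charge of -0.23 e on C9 at the transition state.

Now I need energies, and a second convention: unless something else is named, an energy here is an electronic energy at B3LYP-D3(BJ)/def2-SVP in the gas phase, and a barrier is counted from the minimum at the reactant end of the path. How high is the climb? The calculation gives a barrier of 60.4 kcal/mol in electronic energy above the minimum at the reactant end of the path at B3LYP-D3(BJ)/def2-SVP in the gas phase. For the whole step it gives a reaction energy of 35.1 kcal/mol in electronic energy between the minima at the two ends of the path at B3LYP-D3(BJ)/def2-SVP in the gas phase. I also look at the other methods: on this one geometry the barrier in electronic energy above the minimum at the reactant end of the path in the gas phase comes to 60.1 kcal/mol at M06-2X/def2-TZVP, 58.8 kcal/mol at ωB97M-V/def2-TZVP and 60.4 kcal/mol at B3LYP-D3(BJ)/def2-SVP.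

I go through the verdicts one at a time. On the energy: the blind forecast of 62.0 kcal/mol for the barrier in electronic energy above the minimum at the reactant end of the path at B3LYP-D3(BJ)/def2-SVP in the gas phase came out 1.6 kcal/mol too high, which counts as a hit. On the new bond: the blind forecast of 1.32 Å for C3-H9 at the transition state came out 0.05 Å too short, which counts as a hit. On the old bond: the forecast of 1.42 Å for C9-H9 came out 0.13 Å too long, which counts as a hit. On the place of the saddle point along the path: the blind forecast that the transition state would be late does not hold: the saddle point is central.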